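Bonds to make and break, for my own reference, in `CO[B:9](OC)[CH2:8]/[CH:4]=[CH:6]/c1cccc(Cl)c1>>CO[B:9](OC)[C@@H:6](c1cccc(Cl)c1)[CH:4]=[CH2:8]`: B9-C6 forms and B9-C8 breaks. Those are the two bonds that appear or vanish as drawn. The other two changes lie in the chain between them: C8-C4 rises to a double bond and C4-C6 drops to a single bond.

Walking along the reactant atom by atom: B9 carries two methoxy groups and one carbon, C8, which is a methylene. C8 is joined to C4, C4 is double-bonded to C6, and that double bond is drawn trans. C6 carries a hydrogen and the aryl group, a six-membered ring with chlorine meta to the chain.

Now the product side. B9 still carries both methoxy groups, and its one carbon is now C6. C6 holds four different groups: B9, the aryl ring, C4 and a hydrogen, so the product is drawn with a defined stereocentre there. C4 and C8 have become a terminal vinyl group, with C8 as its methylene end.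

Bookkeeping: nothing enters and nothing leaves, so reactant and product are isomers. The boron group has changed its carbon, from one end of the three-carbon chain to the other, and both boron bonds change in the same step. C4 stays bonded to C8 and C6 on both sides, and it is the one chain carbon that carries no bond to boron in either structure. Boron has three bonds on both sides, and neither structure is drawn with a formal charge. The aryl ring and the methoxy groups are spectators as drawn, since no bond of theirs changes.

How high is the barrier for this transfer?

No structure was relaxed in a solvent: each number there rests on single points at the gas-phase geometries and is set against the gas phase; energies are electronic, at B3LYP-D3(BJ)/def2-SVP, the barrier counted from the minimum at the reactant end of the path; 0.5 kcal/mol or less counts as about the same. The calculation gives this transfer a barrier of 42.5 kcal/mol in the gas phase. Acetonitrile lowers the barrier by 0.9 kcal/mol in the conductor-like model and lowers it by 0.2 kcal/mol in SMD: the second counts as about the same as in the gas phase. Toluene lowers the barrier by 0.5 kcal/mol in the conductor-like model and raises it by 0.6 kcal/mol in SMD: the first counts as about the same as in the gas phase. In the conductor-like model the barrier comes out about the same in acetonitrile and in toluene: 0.4 kcal/mol apart. The charges are IAO charges. The labelled atoms are B9, the boron with the two methoxy groups, and C8, C4 and C6, the three chain carbons; at them B9-C6 forms, B9-C8 breaks, C8-C4 rises to a double bond and C4-C6 drops to a single bond. The labelled atoms bear about as much charge, whatever its sign, at the transition state as at the reactant end of the path. Of every 100 steps computed alike whose labelled atoms bear about as much charge, signs aside, at the transition state, acetonitrile in the conductor-like model lowers the barrier in 46, leaves it about the same in 36 and raises it in 18: this step is one of the 46 with the lower barrier; in SMD acetonitrile leaves this step's barrier about the same.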